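`C/[CH:6]=[N+:4](/C)[O-:9].c1coc(C[C:1]#[CH:2])n1>>C[C@H:6]1[N:4](C)[O:9][CH:2]=[C:1]1Cc1ncco1`

`C/[CH:6]=[N+:4](/C)[O-:9].FC[C:1]#[CH:2]>>C[C@H:6]1[N:4](C)[O:9][CH:2]=[C:1]1CF`

Read from left to right, both reactions drawn here are of one class: each is a 1,3-dipolar cycloaddition of a nitrone to an alkyne.

Both the oxazol-2-yl member and the fluoro member use the same nitrone: C6 carries a methyl group and a hydrogen and is double-bonded to N4, N4 carries a second methyl group and a formal positive charge, and O9 on N4 carries a formal negative charge. Both also use a terminal alkyne, with C2 as the end carbon carrying hydrogen and C1 as the inner carbon carrying a methylene group. In each reaction two bonds form, C6-C1 and O9-C2, and none of the drawn bonds breaks. C6-N4 drops to a single bond, and C1-C2 drops to a double bond. The one group that is changed stands on the methylene carbon: an oxazole ring, joined through the carbon between its two ring heteroatoms, in the oxazol-2-yl member, and a fluorine atom in the fluoro member. That methylene carbon is bonded to C1, so the group stands next to an atom that gains a bond and takes part in neither new bond. Each product is a neutral ring of five atoms, C6, N4, O9, C2 and C1, with its methyl groups on C6 and N4 and the substituted methylene group on C1. C6 is a stereocentre in the product.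

The barriers are given in electronic energy, in the gas phase; the geometries come from B3LYP-D3(BJ)/def2-SVP for both levels; no lower barrier is named where the two lie within 1.0 kcal/mol; either member's barrier starts from the separated molecules.

At B3LYP-D3(BJ)/def2-SVP the calculation gives 7.7 kcal/mol for the oxazol-2-yl member and 5.6 kcal/mol for the fluoro member: the two lie 2.1 kcal/mol apart, and the fluoro member has the lower barrier.

At ωB97M-V/def2-TZVP one finds a barrier of 13.4 kcal/mol for the oxazol-2-yl member and of 11.2 kcal/mol for the fluoro member: the two lie 2.2 kcal/mol apart, and the fluoro member has the lower barrier.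

The oxazol-2-yl member's barrier moves by +5.7 kcal/mol from B3LYP-D3(BJ)/def2-SVP to ωB97M-V/def2-TZVP, the fluoro member's by +5.6 kcal/mol; the fluoro member's barrier less the oxazol-2-yl member's makes a gap of -2.1 kcal/mol before the change and of -2.2 kcal/mol after, a move of 0.1 kcal/mol.

Among 430 counted pairs that 410 reactions of the class form, a gap moves by 0.5 kcal/mol in the median where a barrier moves by 4.8 kcal/mol (sizes alone), and by 0.9 kcal/mol or less in eight pairs of ten; where the gap is called at B3LYP-D3(BJ)/def2-SVP, in 282 pairs, the order holds at ωB97M-V/def2-TZVP in 232, turns in 1 and is too close to call in 49; this pair is one of those counted.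

As for a further pair of this class, the gap at B3LYP-D3(BJ)/def2-SVP stands for the gap at ωB97M-V/def2-TZVP, give or take 0.9 kcal/mol in eight cases of ten; the barriers themselves move at least twice as far: 4.8 kcal/mol in the median against 0.5 kcal/mol; what is counted is what the change of level does to a pair's gap, not the error of either level.

With 0.1 kcal/mol, the move of this pair's gap lies within the allowance of 0.9 kcal/mol; the fluoro member has the lower barrier at B3LYP-D3(BJ)/def2-SVP and at ωB97M-V/def2-TZVP alike: the order holds.

How often such an estimate holds was counted on some computed cases of the class; for further cases it may hold less often.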